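What can be read off the drawn structures alone? In both members the acceptor is `C=C(C)C`, and the donor carries an ethyl fragment. The formyl member reads `C[C:7](C)=[CH2:9].O=C[CH2:3][CH3:5]>>O=C[CH:3]=[CH2:5].C[CH:7](C)[CH3:9]`, the diazenyl (trans) member `C[C:7](C)=[CH2:9].[H]/N=N/[CH2:3][CH3:5]>>[H]/N=N/[CH:3]=[CH2:5].C[CH:7](C)[CH3:9]`. In each, C7-H3 forms and C9-H5 forms, H3-C3 breaks and H5-C5 breaks, and the reacting atoms make a ring of six at the transition state. The group that varies stands on C3, an atom that gives up a hydrogen. C5 bears only hydrogens besides C3 in both members.

What would one expect from that single change? The forecaster reasoned that the whole difference should sit at C3 and the group on it. It reasoned that the formyl group would stabilise the character developing at C3 and make the hydrogen there easier to pull away. The forecaster thought that the diazenyl group would do the same with a softer, more polarisable double bond, and that the lone pair on the neighbouring nitrogen could help as well. It expected the stretch of the bond from C3 to its hydrogen to cost less beside the diazenyl group. The forecaster judged that the unchanged methyl end should dilute the effect.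

What must be fixed before any energy is quoted? The convention: what follows is electronic energy at B3LYP-D3/TZVP in the gas phase wherever nothing else is named, with each barrier counted from the separate reactants, each as the data set optimised it on its own. The energies are the RGD1 data set's own, at B3LYP-D3/TZVP; the set assigned each saddle point to its reaction with a trained classifier and reports no path followed from any of them at a DFT level; bond orders and charges are ours, at B3LYP-D3(BJ)/def2-SVP on the data set's geometries.

Which member has the lower barrier? The calculation gives a plain answer: the blind forecast that the diazenyl (trans) member would have the lower barrier holds: the barrier in electronic energy at B3LYP-D3/TZVP in the gas phase (above the separate reactants, each as the data set optimised it on its own) for the diazenyl (trans) member, 40.9 kcal/mol, is lower than that for the formyl member, 43.6 kcal/mol. How wide is the gap? By the calculation, the barrier in electronic energy at B3LYP-D3/TZVP in the gas phase (above the separate reactants, each as the data set optimised it on its own) of the formyl member lies 2.7 kcal/mol above that of the diazenyl (trans) member. On that gap: the blind forecast of 2.0 kcal/mol for the gap by which the diazenyl (trans) member would lie below the other, both barriers taken in electronic energy at B3LYP-D3/TZVP in the gas phase (above the separate reactants, each as the data set optimised it on its own), came out 0.7 kcal/mol too small, which counts as a hit.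

Where does each step come out in energy? By the calculation, the reaction energy in electronic energy at B3LYP-D3/TZVP in the gas phase (between the molecules of the two sides, each as the data set optimised it on its own) for the diazenyl (trans) member, 0.4 kcal/mol, and that for the formyl member, 0.7 kcal/mol, are about the same.

What is needed to speak of bonds and charges at the saddle point? A definition: bond orders are Wiberg bond orders in the IAO basis and charges are IAO charges, at B3LYP-D3(BJ)/def2-SVP on the data set's geometries. The group stands on C3. The bond to ask about next is H3-C3, and the calculation gives this: H3-C3 at the transition state of the diazenyl (trans) member, 1.47 Å, is shorter than that bond at the transition state of the formyl member, 1.53 Å. What of the other distances and charges? Here the two members are about the same in the C7-H3 distance, the C9-H5 distance, the H5-C5 distance, the charge on H3, the charge on C5, the charge on H5 and the charge on C7, all at the transition state.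

How unevenly do the two hydrogens sit within each ring? In the formyl member, H3-C3 at the transition state of the formyl member, 1.53 Å, is longer than H5-C5, 1.25 Å, and H3-C3 is further along than H5-C5 at the transition state of the formyl member. On the forming side of that member, at the transition state of the formyl member, C7-H3 is further along than C9-H5. In the diazenyl (trans) member, H3-C3 at the transition state of the diazenyl (trans) member, 1.47 Å, is longer than H5-C5, 1.28 Å, and at the transition state of the diazenyl (trans) member, H5-C5 is less advanced than H3-C3. On its forming side, at the transition state of the diazenyl (trans) member, C9-H5 is less advanced than C7-H3. As to where the saddle point lies between the two sides, the transition state is central in both members.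

What charge sits on the substituted carbon itself? The calculation finds that the charge on C3 at the transition state of the diazenyl (trans) member, -0.08 e, is more positive than that at the transition state of the formyl member, -0.24 e. A second calculation, at the more reliable ωB97M-V/def2-TZVP//B3LYP-D3(BJ)/def2-SVP and with each molecule at its lowest located minimum, gives barriers of 51.1 kcal/mol for the diazenyl (trans) member and 49.1 kcal/mol for the formyl member. By those values the formyl member has the lower barrier, the reverse of the order found above.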